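What could the forecaster see, and what could it not? It saw the drawn structures and the bonds marked for change. It saw no energy and no length. The reaction as drawn is `c1(C)c(-c2cnc(cc2)Cl)c(-c2c(cc(cc2F)OC)F)[c:4]([Cl:9])nn1.c1ccn[n-:7]1>>c1(c(c(nn[c:4]1-[n:7]1cccn1)C)-c1cnc(cc1)Cl)-c1c(cc(cc1F)OC)F.[Cl-:9]`. What happens here is an attack of an anion at a halogen-bearing aromatic carbon. The substrate holds a six-membered ring with two neighbouring nitrogen atoms. That ring carries Cl9 on C4, and N7 is a nitrogen of the pyrazolide. Between the two sides, C4-N7 forms and C4-Cl9 breaks. Three things have to be known: the height of the barrier and the length of each of these bonds at the transition state.

The forecaster reasoned that the ring nitrogens could carry the negative charge that the attack would bring, which is partly mistaken: of the two, only the one next to C4 can take it by resonance. In the forecaster's view, C4 should therefore be strongly activated. The forecaster judged the delocalised pyrazolide a moderate nucleophile. The twisted aryl ring beside C4 was expected to shield that carbon at some cost. The forecaster reasoned that activation should keep the barrier down, while the shielding and the moderate nucleophile should push it up. Chloride was thought to be a good leaving group. The forecaster expected C4-N7 to be formed to a large degree at the saddle point, and it expected C4-Cl9 to be clearly stretched.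

So what does the barrier come to? Barriers count from the complex of the two partners, as gas-phase free energy (1 atm, 298 K, Grimme's treatment of low modes). The source of energies and geometries is OrbMol v2, a neural network potential. This step has a barrier that comes to 19.2 kcal/mol. The blind forecast of 13.0 kcal/mol for the barrier came out 6.2 kcal/mol too low. A single arrangement and conformer of the partners was followed, and a lower one may exist.

What is the energy balance of the step? The calculation places it at a reaction energy of -24.9 kcal/mol from start to end of the path, with the products still together as one complex.

Now the two bonds, each by its length and its bond order. GFN2-xTB provided the Wiberg bond orders and the charges. For the new bond the reference is C4-N7 measuring 1.42 Å at the product end of the path; the computed saddle point shows C4-N7 measuring 1.96 Å at the saddle point. The guess of 1.90 Å for C4-N7 proved 0.06 Å too short. That same structure carries a C4-N7 bond order of 0.42.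

What of the bond that breaks? The saddle point also shows a C4-Cl9 bond order of 0.92. Its length needs a reference too: the reactant side has C4-Cl9 measuring 1.74 Å at the start of the path, and the computed saddle point has a C4-Cl9 length of 1.77 Å at the transition state. The forecast of 2.07 Å for C4-Cl9 came out 0.30 Å too long. The potential aims to copy ωB97M-V in def2-TZVPD. The energy of the saddle point was lowered by three tenths of a kcal/mol, to match DFT on steps of this kind.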